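This case joins two small molecules, and the groups on the reacting atoms can be read straight from the drawing. In `FC(F)(F)[C:1]#[N+:7][S-:4]`, C1 carries the trifluoromethyl group and is tied by a triple bond to N7, which bears a formal positive charge. N7 also carries S4, the terminal atom, which bears a formal negative charge. In `COC[C:8](c1ncco1)=[O:2]`, C8 is a carbonyl carbon with a double bond to O2. The remaining two substituents on that carbon are a methoxymethyl group and a five-membered ring that holds one nitrogen and one oxygen, attached through the ring carbon lying between those two ring atoms.

The reaction as drawn is `FC(F)(F)[C:1]#[N+:7][S-:4].COC[C:8](c1ncco1)=[O:2]>>COC[C@:8]1(c2ncco2)[S:4][N:7]=[C:1](C(F)(F)F)[O:2]1`. The step drawn here, read from left to right, is a 1,3-dipolar cycloaddition of a nitrile sulfide to a carbonyl group.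

Two bonds form, C1-O2 and S4-C8. O2-C8 drops to a single bond, and C1-N7, drawn triple on the left, is drawn double on the right. S4 stays attached to N7, and the trifluoromethyl group stays on C1. In the drawn product, C8 carries O2, S4, the methoxymethyl group and the ring it already held, with one configuration given at that centre. The new ring in `COC[C@@]1(c2ncco2)OC(C(F)(F)F)=NS1` has five members. The drawing settles which atoms end up joined; it leaves open the energy of the path and the place of its transition state.

Two conventions apply from here on. What follows is electronic energy at B3LYP-D3(BJ)/def2-SVP in the gas phase wherever nothing else is named, with each barrier counted from the complex of the two partners. Likewise, the bond orders are of Wiberg's kind, in the IAO basis and the charges are IAO charges.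

The atoms to look at are C1 with O2, and S4 with C8. In the calculation, at 3% of the stretch of the path in which the bonds change the electronic energy at B3LYP-D3(BJ)/def2-SVP in the gas phase is 3.9 kcal/mol above the complex of the two partners, with C1-O2 at 2.41 Å (bond order 0.05), S4-C8 at 2.97 Å (0.07).

Where does the transition state lie? The transition state comes at 38% of the stretch of the path in which the bonds change. How high does it stand? The calculation gives a barrier of 8.8 kcal/mol in electronic energy above the complex of the two partners at B3LYP-D3(BJ)/def2-SVP in the gas phase. Beside it stands a barrier of 9.6 kcal/mol in electronic energy above the complex of the two partners at ωB97M-V/def2-TZVP//B3LYP-D3(BJ)/def2-SVP in the gas phase.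

How far have the bond changes come at that saddle point? Judged by how far the bond changes have come at the transition state, 28% on average (under 40% early, over 60% late), the transition state is early; the per cent of the stretch says where it lies on the way, which is another measure. Along the path the bonds change in one stage.

Beyond the transition state, C1-O2 and S4-C8 remain the bonds to watch. Here, at 50% of the stretch of the path in which the bonds change the electronic energy at B3LYP-D3(BJ)/def2-SVP in the gas phase is 6.9 kcal/mol above the complex of the two partners, with C1-O2 at 1.79 Å (bond order 0.49), S4-C8 at 2.59 Å (0.38). At 50% of that stretch the path is not yet at its end: the energy there lies 35.5 kcal/mol above the minimum at the product end of the path. For the step as a whole, the calculation finds a reaction energy in electronic energy between the minima at the two ends of the path at B3LYP-D3(BJ)/def2-SVP in the gas phase that comes to -28.6 kcal/mol. B3LYP-D3(BJ)/def2-SVP puts this step's reaction energy too high: on the same geometries ωB97M-V/def2-TZVP gives -40.6 kcal/mol.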